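The bonds to be made and broken are read from the drawn step `C[C:6]#[N+:7][C-:2](c1ccccc1F)[CH:3]=[CH2:5]>>C[C:6]1=[N:7][C:2](c2ccccc2F)=[CH:3][CH2:5]1`: C6-C5 is the one bond to be made, and every atom pair bonded in the reactant stays bonded in the product. As drawn, from left to right, this step is a 1,5-electrocyclisation of a C-vinyl nitrile ylide. The reactant is an open chain of five heavy atoms, C6, N7, C2, C3 and C5, with a formal positive charge on N7 and a formal negative charge on C2. C6 carries a methyl group and is triply bonded to N7. C2 carries an ortho-fluorophenyl group and the vinyl group, in which C3 holds one hydrogen and C5 is a methylene end doubly bonded to C3. The product is a neutral molecule with a five-membered ring made of these same five atoms, and the new C6-C5 bond closes it. C6-N7 drops to a double bond, C3-C5 drops to a single bond, and C2-C3 rises to a double bond. C5 is now a ring methylene between C3 and C6. In the product the aryl group stands on C2, next to N7, and the methyl group stands on C6, next to C5. Neither N7 nor C2 bears a formal charge on the product side. All energies are electronic energies in the gas phase; reaction energies are differences between the reactant and the product, each at its lowest located minimum; the geometries come from B3LYP-D3(BJ)/def2-SVP and stay the same at both levels. This step's reaction energy reads -50.0 kcal/mol at M06-2X/def2-TZVP and -53.9 kcal/mol at ωB97M-V/def2-TZVP, a shift of -3.9 kcal/mol. Over 99 counted steps of this class, the median shift is -3.9 kcal/mol, with eight of ten between -4.2 kcal/mol and -3.2 kcal/mol; among those counted, this step lies inside that span. Given a further step of the class, the reaction energy at ωB97M-V/def2-TZVP is estimated as the one at M06-2X/def2-TZVP less 3.9 kcal/mol, allowing 0.7 kcal/mol (how far that span reaches from its median); it is the shift's spread that the margin measures: how near either level comes to the true value is another matter. Worked on this step, -50.0 kcal/mol less 3.9 kcal/mol makes -53.9 kcal/mol: the value at ωB97M-V/def2-TZVP, to the tenth.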